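Which groups sit on or next to the reacting atoms of `C[C:1]([CH3:5])=[CH:7]/[C:4](C)=[N:2]/CC#N`? C1 bears two methyl groups, one of which is C5, the carbon that carries H5, and C1 is joined to C7 by a double bond. C7 bears one hydrogen and is joined to C4 by a single bond. C4 bears a methyl group of its own and is joined to N2 by a double bond. N2 bears a cyanomethyl group, whose nitrile stands one carbon away from N2. Read along the chain, C5, C1, C7, C4 and N2 make an unbranched run of five heavy atoms, with H5 on one end and the lone pair on the other.

The reaction as drawn is `C[C:1]([CH3:5])=[CH:7]/[C:4](C)=[N:2]/CC#N>>C[C:1](=[CH2:5])/[CH:7]=[C:4](/C)[NH:2]CC#N`.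

As drawn, from left to right, this step is a [1,5] sigmatropic shift of hydrogen from a methyl group, cis to the imine carbon and facing the lone pair of nitrogen, to the nitrogen of a 1-azadiene, giving a dienamine.

Which bonds change between these atoms? H5-C5 breaks and H5-N2 forms. C5-C1 rises to a double bond, and C7-C4 rises to a double bond. C1-C7 drops to a single bond, and C4-N2 drops to a single bond.

What is new in the product `[CH2:5]=[C:1](C)/[CH:7]=[C:4](/C)[NH:2]CC#N`? C5 is now a methylene end with two hydrogens, and N2 now bears the former H5 beside the cyanomethyl group and C4.

The class here is one where one molecule passes through the saddle point; the barriers stand above the reactant at its lowest located minimum, and B3LYP-D3(BJ)/def2-SVP supplied energies, geometries and harmonic frequencies, for an ideal gas at 298.15 K and 1 atm.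

A Gibbs free energy of activation adds to the electronic barrier the changes in zero-point energy, thermal enthalpy and, times minus the temperature, entropy.

This step shows 23.4 kcal/mol as electronic barrier and 22.1 kcal/mol in free energy, hence a correction of -1.3 kcal/mol.

193 steps counted for the class: a median correction of -1.8 kcal/mol, four in five between -2.2 kcal/mol and -1.2 kcal/mol; this step's correction lies inside that range.

Taking 1.8 kcal/mol off the electronic barrier of each of these steps gave the one in free energy to within 0.6 kcal/mol in at least four cases in five: the margin to keep.

For this step the median correction gives 21.6 kcal/mol, the computed barrier 22.1 kcal/mol: a gap of 0.5 kcal/mol, inside the margin.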